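`COC(=O)[C:1]#[N+:5][S-:7].COC(=O)[C:3](C1CC1)=[O:6]`

Trace this step along its path, from the two partners to the ring, and state the height of its barrier.

Two bonds have to be made, C1-C3 and S7-O6, in the reaction `COC(=O)[C:1]#[N+:5][S-:7].COC(=O)[C:3](C1CC1)=[O:6]>>COC(=O)[C:1]1=[N:5][S:7][O:6][C@@:3]1(C(=O)OC)C1CC1`. None has to be broken outright. C1-N5 drops from the triple bond of the left-hand partner to a double bond, and C3-O6 drops to a single bond.

In the first partner, C1 carries an ester group and is triply bonded to N5, which holds the formal positive charge, while S7 at the end of the chain holds the formal negative charge. In the second partner, C3 is the carbonyl carbon; it carries an ester group and a cyclopropyl ring, and O6 is its carbonyl oxygen. C1 and C3 are the two carbons that become joined, and S7 and O6 are the two heteroatoms that become joined. The product as drawn holds a five-membered ring. That ring runs from C1 through N5, S7, O6 and C3 and back to C1. The ester group on C1 stays on C1, and C3 keeps its ester group and its cyclopropyl ring and is now a stereocentre.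

As drawn, from left to right, this step is a 1,3-dipolar cycloaddition of a nitrile sulfide to a carbonyl group. This way round is one of two ways in which these two partners could add; calculation alone does not settle which way such partners take in an experiment.

Energies and bond orders come next. Energies are given in electronic energy at B3LYP-D3(BJ)/def2-SVP in the gas phase and a barrier is counted from the complex of the two partners, unless something else is named. By bond order is meant the Wiberg bond order in the IAO basis, by charge the IAO charge.

The atoms to look at are the pairs C1, C3 and S7, O6. At 25% of the stretch of the path in which the bonds change, the electronic energy at B3LYP-D3(BJ)/def2-SVP in the gas phase is 15.1 kcal/mol above the complex of the two partners, with C1-C3 at 2.31 Å (bond order 0.14), S7-O6 at 2.51 Å (0.12).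

How high does the path reach? The calculation finds a barrier of 21.4 kcal/mol in electronic energy above the complex of the two partners at B3LYP-D3(BJ)/def2-SVP in the gas phase. Beside it stands a barrier of 19.8 kcal/mol in electronic energy above the complex of the two partners at ωB97M-V/def2-TZVP//B3LYP-D3(BJ)/def2-SVP in the gas phase.

Where does the transition state lie? Early or late is judged here by the bond orders: on average the two forming bonds have come 43% of their way at the transition state (early under 40%, late over 60%), which makes it central; the place on the way, in per cent of the stretch, is a second measure. Along the path the bonds change in one stage.

On the descent, the bonds to read are again C1-C3 and S7-O6. At 98% of the stretch of the path in which the bonds change, the electronic energy at B3LYP-D3(BJ)/def2-SVP in the gas phase is 3.2 kcal/mol above the complex of the two partners, with C1-C3 at 1.57 Å (bond order 0.90), S7-O6 at 1.88 Å (0.77). The path goes on beyond the point at 98% of that stretch: the energy there is still 9.6 kcal/mol above the minimum at the product end of the path. The step has a reaction energy of -6.4 kcal/mol in electronic energy between the minima at the two ends of the path at B3LYP-D3(BJ)/def2-SVP in the gas phase. On the same geometries the more reliable ωB97M-V/def2-TZVP gives this step a reaction energy of -22.0 kcal/mol.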